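Let us start with what is drawn. The first molecule, `C/[CH:7]=[O+:3]\[CH2-:2]`, has a positively charged oxygen O3 between two carbon ends. C2 is a methylene end with a formal negative charge and nothing but hydrogens on it. C7 carries one hydrogen and a methyl group. The second molecule, `C[C:8]#[C:1]Br`, is an alkyne with a group on each end: bromine sits on C1, a methyl group sits on C8.

Each carbon end of the first molecule has to find one alkyne carbon, and there are two ways to pair them. On the methyl-bearing carbon at unsubstituted carbon path, written `C/[CH:7]=[O+:3]\[CH2-:2].C[C:8]#[C:1]Br>>C[C@H:7]1[O:3][CH2:2][C:8](C)=[C:1]1Br`, the bonds C7-C1 and C2-C8 form. The product is `CC1=C(Br)[C@@H](C)OC1`, a five-membered ring with one oxygen in it. On the methyl-bearing carbon at substituted carbon path, written `C/[CH:7]=[O+:3]\[CH2-:2].C[C:8]#[C:1]Br>>C[C@H:7]1[O:3][CH2:2][C:1](Br)=[C:8]1C`, the bonds C7-C8 and C2-C1 form, and we arrive at `CC1=C(Br)CO[C@@H]1C`, a ring of the same size. What differs in the drawings is who ends up next to whom. In the first product the bromine-bearing carbon is bonded to the carbon stereocentre. In the second product the two methyl-bearing carbons are neighbours.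

What would one say from the structures alone? The forecaster reasoned that the open methylene end of the dipole should bond to the alkyne carbon that lacks the halogen. It thought that the halogen-bearing carbon would then go to the dipole end with the methyl group. The forecaster argued that the other pairing would put two methyl groups on adjacent ring carbons, and that keeping them apart should ease the approach. The forecaster expected that the path joining C7 to C1 would have the lower barrier.

Before any energy goes on the board we fix the convention: what follows is electronic energy at ωB97M-V/def2-TZVP on geometries from B3LYP-D3(BJ)/def2-SVP in the gas phase wherever nothing else is named, with each barrier counted from the separated molecules. On the question of the two barriers, the blind forecast that the methyl-bearing carbon at unsubstituted carbon path would have the lower barrier does not hold: the barrier in electronic energy above the separated molecules at ωB97M-V/def2-TZVP//B3LYP-D3(BJ)/def2-SVP in the gas phase on the methyl-bearing carbon at unsubstituted carbon path, -0.7 kcal/mol, and that on the methyl-bearing carbon at substituted carbon path, -0.6 kcal/mol, are about the same. Side by side, the barrier in electronic energy above the separated molecules at ωB97M-V/def2-TZVP//B3LYP-D3(BJ)/def2-SVP in the gas phase of the methyl-bearing carbon at substituted carbon path and that of the methyl-bearing carbon at unsubstituted carbon path lie 0.1 kcal/mol apart, which counts as about the same. In the calculation, the methyl-bearing carbon at unsubstituted carbon path and the methyl-bearing carbon at substituted carbon path lie too close to name a winner.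

Now we look at the two transition states themselves. For the quantities we need, the bond orders are of Wiberg's kind, in the IAO basis and the charges are IAO charges, at B3LYP-D3(BJ)/def2-SVP. How far have the new bonds come? On the one path, C7-C1 has made 12% of its change in bond order at the transition state of the methyl-bearing carbon at unsubstituted carbon path, and C2-C8 has made 12% of its change in bond order. The computed bond orders say that at the transition state of the methyl-bearing carbon at unsubstituted carbon path, C7-C1 and C2-C8 are about equally far along. On the other path, C7-C8 has made 11% of its change in bond order at the transition state of the methyl-bearing carbon at substituted carbon path, and C2-C1 has made 13% of its change in bond order. Here too we can ask about the pair of bonds, and at the transition state of the methyl-bearing carbon at substituted carbon path, C2-C1 and C7-C8 are about equally far along. As to the position along the way, the transition state is early in both paths.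

Next the charges on the two dipole ends, path against path. For the end with the methyl group, the charge on C7 at the transition state of the methyl-bearing carbon at substituted carbon path, -0.03 e, is more negative than that at the transition state of the methyl-bearing carbon at unsubstituted carbon path, 0.00 e. For the methylene end, the charge on C2 at the transition state of the methyl-bearing carbon at substituted carbon path, -0.21 e, is more positive than that at the transition state of the methyl-bearing carbon at unsubstituted carbon path, -0.24 e.

What about the far side of the reaction? For the two ring products, the reaction energy in electronic energy between the separate, relaxed molecules of the two sides at ωB97M-V/def2-TZVP//B3LYP-D3(BJ)/def2-SVP in the gas phase on the methyl-bearing carbon at unsubstituted carbon path, -118.1 kcal/mol, and that on the methyl-bearing carbon at substituted carbon path, -117.9 kcal/mol, are about the same. One check remains, the barriers at the level of the geometries, and there the barrier in electronic energy above the separated molecules at B3LYP-D3(BJ)/def2-SVP in the gas phase on the methyl-bearing carbon at unsubstituted carbon path, -1.8 kcal/mol, and that on the methyl-bearing carbon at substituted carbon path, -1.8 kcal/mol, are about the same.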